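`[Ru:1]<-1(=[CH:5]c2ccc(cc2)F)(<-[CH:2](CSC2O[C@H]3[C@@H](N=2)O[C@@H]([C@H]([C@@H]3O)O)CO)=[CH2:4]1)([Cl:6])(<-[C]1N(C=CN1c1c(cccc1C)C)c1c(C)cccc1C)[Cl:3]`

On both sides of the step, a para-fluorophenyl group stays on C5, and C2 keeps its side chain, a methylene linked through sulfur to an oxazoline ring fused to a sugar ring bearing hydroxy groups and a hydroxymethyl group. The ruthenium complex and its product appear here: `[Ru:1]<-1(=[CH:5]c2ccc(cc2)F)(<-[CH:2](CSC2O[C@H]3[C@@H](N=2)O[C@@H]([C@H]([C@@H]3O)O)CO)=[CH2:4]1)([Cl:6])(<-[C]1N(C=CN1c1c(cccc1C)C)c1c(C)cccc1C)[Cl:3]>>[Ru:1]1([Cl:3])([Cl:6])(<-[C]2N(C=CN2c2c(cccc2C)C)c2c(cccc2C)C)[C@H:2]([CH2:4][C@@H:5]1c1ccc(cc1)F)CSC1=N[C@H]2O[C@H](CO)[C@H]([C@@H]([C@H]2O1)O)O`. The step is the closure of a four-membered ring from a ruthenium carbene and a bound alkene. Among the atoms on the metal, C5 is the carbene carbon and carries the fluorophenyl group, while C2 and C4 are the alkene carbons, with C4 the terminal methylene. At the start Ru1 holds a dixylyl imidazolylidene carbene and two chloride ligands. As drawn, C5-C4 forms; the side-on hold of the alkene gives way to a bond from C2 to Ru1. Ru1, C2, C4 and C5 make up the new ring, in which C2 carries the side chain, C5 the fluorophenyl group and C4 two hydrogens.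

The drawing leaves several matters open. How far apart do C5 and C4 stand at the saddle point? Does C4 keep any contact with the metal once the ring has formed? Do the chlorides hold their line across Ru1 during the change? How tall is the barrier, and on which side of the start does the step finish?

The source of coordinates and energies is the neural network potential OrbMol v2; OrbMol v2 aims to copy ωB97M-V/def2-TZVPD, and a small network taught at that level on similar steps corrected geometries and energies alike. The account now passes through the start, the saddle point and the end. The complex was taken as a singlet at all three points. At the transition state C5-C4 is 2.14 Å, at the end 1.59 Å, and C2-C4 is 1.36 Å at the start, 1.41 Å in the transition state and 1.58 Å at the end. The bonds to the metal tell the rest of the ring's formation. Ru1-C2 runs from 2.13 Å in the transition structure to 1.94 Å at the end. At the saddle point Ru1-C5 measures 1.86 Å; it is 1.83 Å at the start and 1.96 Å at the end. The angle C5-Ru1-C2 reads 98° in the transition state, against 112° at the start and 88° at the end. Ru1-C4 is 2.28 Å at the saddle point and 2.20 Å at the end. At the end C4 touches Ru1, though the drawing shows no bond. The chlorides answer next. The angle Cl6-Ru1-Cl3 reads 172° in the transition state, against 170° at the start and 175° at the end.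

Energies complete the walk. Gas-phase electronic energy is meant, measured from the first minimum. Forward, the path crosses a 2.0 kcal/mol barrier. The path was followed from one starting conformer. The step ends 3.4 kcal/mol below its start, and the same saddle point lies 5.4 kcal/mol for the reverse step. Zero-point energy is left out of the electronic energies. One barrier of the step, forward or back, lies near the method's error.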